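`CC(C)[C:1](C)=[C:6]=O.FC(F)(F)[CH:9]=[O:3]`

Two bonds have to be made in this reaction, C1-C9 and C6-O3, and no bond has to be broken outright. Two other links stay in place and change their order: C1-C6 drops to a single bond, and C9-O3 drops to a single bond.

Let us look at who carries what. Take the ketene, `CC(C)[C:1](C)=[C:6]=O`. C1 carries a methyl group and an isopropyl group and is doubly bonded to C6, and C6 is doubly bonded to an oxygen atom that has no label. Its partner is the aldehyde `FC(F)(F)[CH:9]=[O:3]`, in which C9 carries one hydrogen and a trifluoromethyl group and is doubly bonded to O3.

What comes out? You get `CC(C)[C@:1]1(C)[C:6](=O)[O:3][C@@H:9]1C(F)(F)F`. This product holds a four-membered ring. Walk around it and you meet C1, C6, O3 and C9 in turn, and then C1 again. C1 keeps its methyl and isopropyl groups, C9 keeps its hydrogen and its trifluoromethyl group, and C6 keeps its outer oxygen as a carbonyl group. Now notice what each new bond joins. C1-C9 links the substituted end of the ketene to the carbon of the aldehyde, while C6-O3 links the central carbon of the ketene to the oxygen of the aldehyde. Each partner thus gives two atoms to the ring.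

Three questions stand open for you. Where along the path does the transition state lie? How high is the barrier? And do the two new bonds change together, or one after the other?

Two conventions for all that comes next. Energies are given in electronic energy at B3LYP-D3(BJ)/def2-SVP in the gas phase, unless something else is named, and a barrier is counted from the complex of the two partners. The charges are IAO charges and the bond orders are of Wiberg's kind, in the IAO basis.

Now walk along the path from the reactant end, and keep your eye on the distances C1-C9 and C6-O3 and on their bond orders. On the climb you find that at 25% of the stretch of the path in which the bonds change the electronic energy at B3LYP-D3(BJ)/def2-SVP in the gas phase is 19.5 kcal/mol above the complex of the two partners, with C1-C9 at 2.18 Å (bond order 0.24), C6-O3 at 2.46 Å (0.06).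

Next, look for the top of the climb. Where is it? The transition state comes at 42% of the stretch of the path in which the bonds change. Judged by how far the bond changes have come, the transition state is early.

How high is that top? The calculation arrives at a barrier in electronic energy above the complex of the two partners at B3LYP-D3(BJ)/def2-SVP in the gas phase that comes to 26.6 kcal/mol. Beside it stands a barrier in electronic energy above the complex of the two partners at ωB97M-V/def2-TZVP//B3LYP-D3(BJ)/def2-SVP in the gas phase that comes to 25.0 kcal/mol.

Which of the two new bonds has come further at the top? At the transition state, C1-C9 is further along than C6-O3.

And what about the sequence over the whole path? Along the path C1-C9 changes before C6-O3. You can place each bond on the path: C1-C9 is half changed at 41% of the stretch of the path in which the bonds change, and C6-O3 is half changed at 63% of that stretch. What is the overall shape of the change? Along the path the bonds change in one stage.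

Now look at the ring atoms close to the product end. In the calculation, at 99% of the stretch of the path in which the bonds change the electronic energy at B3LYP-D3(BJ)/def2-SVP in the gas phase is 16.1 kcal/mol below the complex of the two partners, with C1-C9 at 1.56 Å (bond order 0.93), C6-O3 at 1.41 Å (0.95).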